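Student: When a computed barrier is told in five kinds of energy, from electronic energy to free energy, what happens along the way in two different ring closures?

Tutor: Let us begin with the two starting molecules, drawn with labels on the atoms that react. The first reaction starts from `[H]/N=C(/[CH:2]=[O:13])[CH2:4][C:1](=O)[N:12](C)C`, and the second reaction starts from `C[C:3](=[O:8])/[C:5](O)=[C:7](\C)N`.

Read the first molecule from its middle. An imine carbon, whose nitrogen carries one hydrogen, holds two arms. One arm is an aldehyde group, carbon C2 doubly bonded to oxygen O13. The other arm is a methylene carbon, C4, and H4 is one of its two hydrogens. C4 leads on to C1, the carbonyl carbon of a dimethylamide group, and the amide nitrogen N12 carries two methyl groups. The chain is open, and nothing in it bears a formal charge.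

The product of the first reaction is `[H]/N=C1/[C@@H:2]([OH:13])[N+:12](C)(C)[C:1]([O-])=[CH:4]1`. Two bonds form and one breaks. N12-C2 forms, and this new bond ties the amide nitrogen to the former aldehyde carbon. O13-H4 forms. C4-H4 breaks. The hydrogen that stood on the methylene carbon ends on the oxygen. Three drawn bonds change their order too: C2-O13 drops to a single bond, C4-C1 rises to a double bond, and the bond from C1 to its oxygen drops to a single bond. The product is a five-membered ring. In it N12 has four carbon neighbours and a positive formal charge, the oxygen on C1 has a negative formal charge, and C2 bears a hydroxyl group where the aldehyde oxygen was. At the saddle point the reacting atoms form a ring of six atoms: N12, C2, O13, H4, C4 and C1.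

Now the second molecule. C3 is the carbon of a methyl ketone, doubly bonded to O8. It is joined to C5, which bears a hydroxyl group and is doubly bonded to C7. C7 carries a methyl group and an amino group. This chain is open too.

The product of the second reaction is `C[C:3]1=[C:5](O)[C:7](C)(N)[O:8]1`. One bond forms here, and the drawing shows no bond that breaks. C7-O8 forms, which joins the ketone oxygen to the carbon with the amino group. C5-C7 drops to a single bond, C5-C3 rises to a double bond, and C3-O8 drops to a single bond. The product is a four-membered ring with one oxygen in it. C7 now has four single bonds, to its methyl group, its amino group, C5 and O8. At the saddle point the reacting atoms form a ring of four atoms: C3, C5, C7 and O8.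

Where are the two alike? Each starts from an open chain and closes a ring within one molecule. Each has a carbonyl oxygen that ends singly bonded to its carbon, and each ends with a carbon-carbon double bond that was a single bond at the start. Where do they part? The new ring bond of the first reaction runs from a nitrogen to a carbon, that of the second reaction from an oxygen to a carbon. The rings differ in size. The first product carries two formal charges, the second product is drawn uncharged. The groups around the reacting atoms differ throughout. Put into the terms of this comparison, one or more of the bonds that form or break in the first reaction end at a hydrogen atom, in the second reaction none does; both start from one molecule and end as one.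

Now the energies can come in, with their convention ahead of them. The level is ωB97M-V/def2-TZVP on geometries from B3LYP-D3(BJ)/def2-SVP in the gas phase throughout; each barrier is counted from the minimum at the reactant end of the path. Zero-point and thermal terms come from the frequencies at B3LYP-D3(BJ)/def2-SVP, at 298.15 K. The first reaction's barrier in kcal/mol: electronic energy 43.3; with zero-point energy 41.5; enthalpy 40.4; free energy (harmonic, 1 atm) 43.8; free energy (low modes after Grimme, 1 M) 43.1. The barrier of the second reaction, kind by kind, in kcal/mol: 38.7 (electronic energy), 38.3 (with zero-point energy), 37.8 (enthalpy), 39.1 (free energy, harmonic, 1 atm), 38.9 (free energy, low modes after Grimme, 1 M).

Walk through the kinds of energy in their order. What does zero-point energy do to each barrier? In the calculation, zero-point energy shifts the first reaction's barrier by -1.8 kcal/mol and the second reaction's by -0.4 kcal/mol; 1.4 kcal/mol lies between the two steps, and the lower one is the first reaction's.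

Next comes the step from enthalpy to free energy. How far does it move each barrier? Here from enthalpy to free energy (harmonic, 1 atm) the first reaction's barrier shifts by +3.4 kcal/mol and the second reaction's by +1.3 kcal/mol; 2.1 kcal/mol lies between the two steps, and the higher one is the first reaction's.

What does the change of standard state do? A move of the standard state from 1 atm to 1 M changes neither free-energy barrier: one species goes in and one saddle point comes out in each reaction.

How do the two zero-point steps stand among many other computed reactions of their own sort? Set against that background, the first reaction's zero-point step, -1.8 kcal/mol, lies above the last tenth of the 2,900 computed reactions from one molecule with a hydrogen among the atoms whose bonds form or break: median -3.7 kcal/mol, first and last tenth -5.5 kcal/mol and -2.6 kcal/mol. In the same way, the second reaction's zero-point step, -0.4 kcal/mol, lies above the last tenth of the 4,051 computed reactions from one molecule with no hydrogen among the atoms whose bonds form or break: median -1.8 kcal/mol, first and last tenth -3.3 kcal/mol and -0.8 kcal/mol.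

What becomes of the gap between the two barriers from one end of the walk to the other? By the computed values, counted as the first reaction's barrier less the second's, the gap is +4.6 kcal/mol in electronic energy and +4.2 kcal/mol in free energy (low modes after Grimme, 1 M): it has moved by less than 1.0 kcal/mol.

And how common is the order of the two zero-point steps among pairs like this one? For this pair, the zero-point step is the lower where a hydrogen is among the atoms whose bonds form or break, as in 81 of 100 pairs of this kind.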